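`Cl/[CH:8]=[CH:7]\[CH2:5][N:2]=[N+:3]=[N-:9]`

To make N9-C8 and break N2-C5 in `Cl/[CH:8]=[CH:7]\[CH2:5][N:2]=[N+:3]=[N-:9]>>Cl[C@@H:8]([N:9]=[N+:3]=[N-:2])[CH:7]=[CH2:5]`, what has to happen to the rest of the molecule?

As drawn, from left to right, this step is a [3,3]-sigmatropic shift of an allylic azide (Winstein rearrangement). C5, a methylene carbon, carries the azide group through N2, and C7 joins C5 to C8, the alkene carbon bearing the chlorine. Chlorine and C5 stand on the same side of the C7-C8 double bond as drawn. The azide chain runs N2, N3, N9, with N9 as its free end and the negative formal charge on that atom. In the product, N9 is the nitrogen bonded to carbon, and N2 is the free end with the negative formal charge. C8 carries hydrogen, chlorine, the azide and C7, and it is a stereocentre as drawn. C5-C7 rises to a double bond and C7-C8 drops to a single bond, with C5 as the methylene end of a vinyl group.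

Reaction energies are differences between the reactant and the product, each at its lowest located minimum; one set of geometries, optimised at B3LYP-D3(BJ)/def2-SVP, serves both levels; the energies are electronic, in the gas phase. This step's reaction energy is 0.3 kcal/mol at B3LYP-D3(BJ)/def2-SVP and -0.3 kcal/mol at ωB97M-V/def2-TZVP: a shift of -0.6 kcal/mol; so the reaction energy changes sign with the level. Over 108 counted steps of this class, the same change of level shifts the reaction energy by -1.6 kcal/mol in the median, by -2.5 kcal/mol to -0.5 kcal/mol in eight of ten; among those counted, this step lies inside that span. On a further step of the class, its reaction energy at B3LYP-D3(BJ)/def2-SVP less 1.6 kcal/mol stands for the one at ωB97M-V/def2-TZVP, give or take 1.1 kcal/mol, that span's farthest reach from its median; the margin is on the shift between the two levels alone, not on how accurate either level is. Applied to this step, the rule turns 0.3 kcal/mol into -1.3 kcal/mol (less 1.6 kcal/mol), against -0.3 kcal/mol at ωB97M-V/def2-TZVP; the difference, 1.0 kcal/mol, is inside the margin.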